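`C[C:4]#[N+:1][O-:3].C/[CH:7]=[CH:2]/C=O`

What happens to the barrier of this ring closure when you change only the group on C4, and what else changes with it? Take the methyl member as your model: `C[C:4]#[N+:1][O-:3].C/[CH:7]=[CH:2]/C=O>>C[C:4]1=[N:1][O:3][C@@H:2](C=O)[C@@H:7]1C`. You have a nitrile oxide, `C[C:4]#[N+:1][O-:3]`, and an aldehyde with a carbon-carbon double bond, `C/[CH:7]=[CH:2]/C=O`. Which bonds have to change? Two bonds form, C4-C7 and O3-C2. The double bond C7-C2 drops to a single bond, and the triple bond C4-N1 as drawn becomes a double bond. Walk round the atoms and you pass C4, N1, O3, C2 and C7: at the transition state of every member, the reacting atoms form a ring of five atoms.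

So what differs? Only the group on C4, and it sits directly on a reacting carbon, the atom that takes up the new bond to C7. Look at the atom of that group which is bonded to C4. In four members it is a saturated carbon: trifluoromethyl `[O-][N+]#CC(F)(F)F`, ethyl `CCC#[N+][O-]`, methyl, and isopropyl `CC(C)C#[N+][O-]`. The trifluoromethyl group carries three fluorines on that atom, while the other three carry only hydrogen and carbon there. In the remaining four it is a carbon of a double bond or of a phenyl ring: vinyl `C=CC#[N+][O-]` and three fluorophenyl members. Those three differ in the place of a single fluorine on the ring: 2-fluorophenyl `[O-][N+]#Cc1ccccc1F`, 3-fluorophenyl `[O-][N+]#Cc1cccc(F)c1` and 4-fluorophenyl `[O-][N+]#Cc1ccc(F)cc1`.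

How high is the barrier, then? Before you read one, fix the frame: the level is ωB97M-V/def2-TZVP//B3LYP-D3(BJ)/def2-SVP in the gas phase and the energies are given in electronic energy, unless something else is named; a barrier is counted from the separated molecules. Begin with two members of the saturated group: the barrier in electronic energy above the separated molecules at ωB97M-V/def2-TZVP//B3LYP-D3(BJ)/def2-SVP in the gas phase for the ethyl member, 13.0 kcal/mol, is higher than that for the trifluoromethyl member, 11.7 kcal/mol. Now put two of the fluorophenyl members side by side: the barrier in electronic energy above the separated molecules at ωB97M-V/def2-TZVP//B3LYP-D3(BJ)/def2-SVP in the gas phase for the 4-fluorophenyl member, 13.5 kcal/mol, and that for the 2-fluorophenyl member, 13.3 kcal/mol, are about the same. Cross between the groups, and you can set one against the other: the barrier in electronic energy above the separated molecules at ωB97M-V/def2-TZVP//B3LYP-D3(BJ)/def2-SVP in the gas phase for the methyl member, 13.8 kcal/mol, and that for the 3-fluorophenyl member, 13.4 kcal/mol, are about the same. Cross once more with the two members still open: the barrier in electronic energy above the separated molecules at ωB97M-V/def2-TZVP//B3LYP-D3(BJ)/def2-SVP in the gas phase for the vinyl member, 14.4 kcal/mol, is higher than that for the isopropyl member, 12.5 kcal/mol. Across the whole series the calculation spans a range of 2.7 kcal/mol between the lowest and the highest value of the barrier in electronic energy above the separated molecules at ωB97M-V/def2-TZVP//B3LYP-D3(BJ)/def2-SVP in the gas phase in the series.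

What else changes from member to member? Ask about one quantity at a time, and start with the reaction energy for a sample of four. The calculation puts the ring closure at a reaction energy of -50.7 kcal/mol in electronic energy between the separate, relaxed molecules of the two sides at ωB97M-V/def2-TZVP//B3LYP-D3(BJ)/def2-SVP in the gas phase for the trifluoromethyl member. Next stands a reaction energy of -44.2 kcal/mol in electronic energy between the separate, relaxed molecules of the two sides at ωB97M-V/def2-TZVP//B3LYP-D3(BJ)/def2-SVP in the gas phase for the isopropyl member. Beside it comes a reaction energy of -45.6 kcal/mol in electronic energy between the separate, relaxed molecules of the two sides at ωB97M-V/def2-TZVP//B3LYP-D3(BJ)/def2-SVP in the gas phase for the vinyl member. Then you have a reaction energy of -45.3 kcal/mol in electronic energy between the separate, relaxed molecules of the two sides at ωB97M-V/def2-TZVP//B3LYP-D3(BJ)/def2-SVP in the gas phase for the 4-fluorophenyl member.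

Now step inside the transition state. How far have the bonds come at the top of the barrier? The bond orders are of Wiberg's kind, in the IAO basis, at B3LYP-D3(BJ)/def2-SVP. The transition state is early in all eight members. What figure goes with that? On average the two forming bonds stand at 25% of their change in bond order at the transition state of the trifluoromethyl member. Next, on average the two forming bonds stand at 27% of their change in bond order at the transition state of the vinyl member. And for a phenyl case, on average the two forming bonds stand at 28% of their change in bond order at the transition state of the 2-fluorophenyl member.

Which of the two new bonds has come further? C4-C7 is further along than O3-C2 at the transition state of the isopropyl member. In figures, C4-C7 stands at 37% of its change in bond order at the transition state of the isopropyl member, and O3-C2 stands at 20% of its change in bond order. Put the same question to two of its neighbours: at the transition state of the methyl member, C4-C7 is further along than O3-C2, and C4-C7 is further along than O3-C2 at the transition state of the vinyl member.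

How evenly do the two new bonds change? For that the calculation gives a synchronicity of 0.74 at the transition state of the 4-fluorophenyl member, and next to it stands a synchronicity of 0.71 at the transition state of the trifluoromethyl member.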